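Question: what is the barrier of the step below, and how does that number vary with the level of theory on fixed geometries?

On the left of `CS[C:5](=[S:2])[O:9][c:7]1ccc(-c2ccoc2)cc1>>CS[C:5]([S:2][c:7]1ccc(-c2ccoc2)cc1)=[O:9]`, C7 is a carbon of a benzene ring and carries O9, and the ring carbon opposite C7 carries a furan ring. O9 joins the benzene ring to C5. C5 holds two sulfur atoms: S2 by a double bond and the sulfur of a methylthio group by a single bond. On the right, C7 carries S2, and O9 is double-bonded to C5. The methylthio group stands on C5 on both sides, and the furan ring keeps its place on the benzene ring.

Reading across, C7-S2 forms and C7-O9 breaks. In the same step O9-C5 rises to a double bond and C5-S2 drops to a single bond. The step drawn here, read from left to right, is a 1,3 shift of an aryl group from oxygen to sulfur in O-aryl thiono compounds.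

Three questions are open. How high does the saddle point between these two structures stand? How far does that height move when the energy method changes on unchanged geometries? And where, in energy, does the step end?

For the answer, unless something else is named, an energy here is an electronic energy at ωB97M-V/def2-TZVP on geometries from B3LYP-D3(BJ)/def2-SVP in the gas phase and a barrier is counted from the reactant at its lowest located minimum. Passing from `CSC(=S)Oc1ccc(-c2ccoc2)cc1` to `CSC(=O)Sc1ccc(-c2ccoc2)cc1` means crossing a 42.0 kcal/mol barrier in electronic energy above the reactant at its lowest located minimum at ωB97M-V/def2-TZVP//B3LYP-D3(BJ)/def2-SVP in the gas phase.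

The second question keeps the structures as they are and changes only the energy method. Here, with the saddle point and the minima on both sides kept as optimised at B3LYP-D3(BJ)/def2-SVP, the barrier in electronic energy above the reactant at its lowest located minimum in the gas phase comes to 40.5 kcal/mol at B3LYP-D3(BJ)/def2-SVP, 39.9 kcal/mol at B3LYP/6-31G(d), 45.6 kcal/mol at M06-2X/6-31G(d), 44.4 kcal/mol at M06-2X/def2-TZVP and 42.0 kcal/mol at ωB97M-V/def2-TZVP. Each value can now be placed beside the one from the level that produced the geometries. Taking the levels in turn, set against B3LYP-D3(BJ)/def2-SVP, B3LYP/6-31G(d)//B3LYP-D3(BJ)/def2-SVP moves the barrier, counted from the reactant at its lowest located minimum, by 0.6 kcal/mol: the two values count as about the same; both barriers are in electronic energy in the gas phase. For the next level, set against B3LYP-D3(BJ)/def2-SVP, M06-2X/6-31G(d)//B3LYP-D3(BJ)/def2-SVP raises the barrier, counted from the reactant at its lowest located minimum, by 5.1 kcal/mol; both barriers are in electronic energy in the gas phase. For the third, set against B3LYP-D3(BJ)/def2-SVP, M06-2X/def2-TZVP//B3LYP-D3(BJ)/def2-SVP raises the barrier, counted from the reactant at its lowest located minimum, by 3.9 kcal/mol; both barriers are in electronic energy in the gas phase.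

The last question concerns the product end of the path. The step shows a -13.6 kcal/mol reaction energy in electronic energy between the minima at the two ends of the path at B3LYP-D3(BJ)/def2-SVP in the gas phase. It also shows a -15.0 kcal/mol reaction energy in electronic energy between the minima at the two ends of the path at ωB97M-V/def2-TZVP//B3LYP-D3(BJ)/def2-SVP in the gas phase.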